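`C1[C:3](=[O:8])[CH2:4][CH:7]1[OH:6]`

Let us start with the bonds, class. O8-H6 forms, O6-H6 breaks, and C7-C4 breaks. That is the whole list of bonds made and broken, and you can read it off `C1[C:3](=[O:8])[CH2:4][CH:7]1[OH:6]>>C([C:3]([OH:8])=[CH2:4])[CH:7]=[O:6]`.

What do you have in hand at the start? The reactant `[O:8]=[C:3]1C[CH:7]([OH:6])[CH2:4]1` is a ring of four carbon atoms. C3 carries the carbonyl oxygen O8, C4 is the methylene group next to it, and C7 carries the hydroxyl group made of O6 and H6. When C7-C4 breaks, the carbon ring opens. What happens to the neighbouring bonds as drawn? O6-C7 rises to a double bond, C3-C4 rises to a double bond, and C3-O8 drops to a single bond. You end with `[CH2:4]=[C:3]([OH:8])C[CH:7]=[O:6]`, an open chain with an aldehyde at C7 and an enol at C3.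

Now count the reacting atoms with me: H6, O6, C7, C4, C3, O8. At the saddle point these form a ring of six atoms, and the hydrogen passes from one oxygen to the other across it.

The saddle point and the minima on both sides were optimised at B3LYP-D3(BJ)/def2-SVP, and every other level is a single point on those structures. Two questions are open. How high is the barrier? And how much does the number move when the level changes?

One convention, said once: what follows is electronic energy at B3LYP-D3(BJ)/def2-SVP in the gas phase wherever nothing else is named, with each barrier counted from the minimum at the reactant end of the path.

For the geometry's own level the calculation gives a barrier of 31.9 kcal/mol in electronic energy above the minimum at the reactant end of the path at B3LYP-D3(BJ)/def2-SVP in the gas phase. For the balance between the two ends it gives a reaction energy of -5.8 kcal/mol in electronic energy between the minima at the two ends of the path at B3LYP-D3(BJ)/def2-SVP in the gas phase.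

What if you keep the functional and the basis set and leave out the dispersion term? The calculation then gives a barrier of 32.7 kcal/mol in electronic energy above the minimum at the reactant end of the path at B3LYP/def2-SVP//B3LYP-D3(BJ)/def2-SVP in the gas phase. As for the shift, going from B3LYP-D3(BJ)/def2-SVP to B3LYP/def2-SVP//B3LYP-D3(BJ)/def2-SVP, in electronic energy in the gas phase, moves the barrier, counted from the minimum at the reactant end of the path, by 0.8 kcal/mol, which counts as about the same. The two ends are then separated by a reaction energy of -5.8 kcal/mol in electronic energy between the minima at the two ends of the path at B3LYP/def2-SVP//B3LYP-D3(BJ)/def2-SVP in the gas phase.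

Next, change both the functional and the basis set. The calculation gives a barrier of 34.9 kcal/mol in electronic energy above the minimum at the reactant end of the path at M06-2X/def2-TZVP//B3LYP-D3(BJ)/def2-SVP in the gas phase, and alongside it a reaction energy of -3.6 kcal/mol in electronic energy between the minima at the two ends of the path at M06-2X/def2-TZVP//B3LYP-D3(BJ)/def2-SVP in the gas phase. And the shift against the starting level? In the calculation, going from B3LYP-D3(BJ)/def2-SVP to M06-2X/def2-TZVP//B3LYP-D3(BJ)/def2-SVP, in electronic energy in the gas phase, raises the barrier, counted from the minimum at the reactant end of the path, by 2.9 kcal/mol.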